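`O=CC[N:4]1C[CH2:3]1`

Two bonds carry this step: C3-H3 breaks and N4-H3 forms. The starting material `O=CC[N:4]1C[CH2:3]1` is a three-membered ring of one nitrogen and two carbons, and the nitrogen also holds a methylene group that leads on to an aldehyde. H3 sits on the ring carbon C3, and C3 is bonded directly to N4. The hydrogen therefore moves from one ring atom to its immediate neighbour. In the product `O=CC[NH+:4]1C[CH-:3]1` the ring is still closed, N4 has four substituents and a formal positive charge, and C3 is left with a formal negative charge. The aldehyde side chain is drawn the same on both sides.

For a synthetic chemist the practical questions are plain ones. How high is the climb for this shift of hydrogen from carbon to nitrogen? How much does the answer depend on the level at which the energy is evaluated? What does the dispersion term contribute?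

A word on conventions is needed at this point: energies are given in electronic energy at B3LYP-D3(BJ)/def2-SVP in the gas phase, unless something else is named, and a barrier is counted from the minimum at the reactant end of the path. The saddle point and the two minima beside it were optimised at B3LYP-D3(BJ)/def2-SVP, and the other levels are single points on those structures.

At the geometry's own level the hydrogen shift has a 69.6 kcal/mol barrier in electronic energy above the minimum at the reactant end of the path at B3LYP-D3(BJ)/def2-SVP in the gas phase. With the dispersion term left out, the calculation gives a 70.0 kcal/mol barrier in electronic energy above the minimum at the reactant end of the path at B3LYP/def2-SVP//B3LYP-D3(BJ)/def2-SVP in the gas phase. The next level in the series yields a 70.9 kcal/mol barrier in electronic energy above the minimum at the reactant end of the path at M06-2X/def2-TZVP//B3LYP-D3(BJ)/def2-SVP in the gas phase. The remaining level returns a 68.8 kcal/mol barrier in electronic energy above the minimum at the reactant end of the path at ωB97M-V/def2-TZVP//B3LYP-D3(BJ)/def2-SVP in the gas phase.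

Now the energy of the charge-separated product against the starting aziridine. The computed value at the geometry's own level is a 55.7 kcal/mol reaction energy in electronic energy between the minima at the two ends of the path at B3LYP-D3(BJ)/def2-SVP in the gas phase. The dispersion-free single points put it at a 56.4 kcal/mol reaction energy in electronic energy between the minima at the two ends of the path at B3LYP/def2-SVP//B3LYP-D3(BJ)/def2-SVP in the gas phase. Next comes a 54.7 kcal/mol reaction energy in electronic energy between the minima at the two ends of the path at M06-2X/def2-TZVP//B3LYP-D3(BJ)/def2-SVP in the gas phase. The series closes with a 53.8 kcal/mol reaction energy in electronic energy between the minima at the two ends of the path at ωB97M-V/def2-TZVP//B3LYP-D3(BJ)/def2-SVP in the gas phase.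

What remains is how each barrier stands against that of the geometry's own level, in the same order. At B3LYP-D3(BJ)/def2-SVP, in electronic energy, the D3(BJ) dispersion term moves the barrier, counted from the minimum at the reactant end of the path, by 0.4 kcal/mol, which counts as about the same. In electronic energy in the gas phase, the change from B3LYP-D3(BJ)/def2-SVP to M06-2X/def2-TZVP//B3LYP-D3(BJ)/def2-SVP raises the barrier, counted from the minimum at the reactant end of the path, by 1.4 kcal/mol. In electronic energy in the gas phase, the change from B3LYP-D3(BJ)/def2-SVP to ωB97M-V/def2-TZVP//B3LYP-D3(BJ)/def2-SVP moves the barrier, counted from the minimum at the reactant end of the path, by 0.7 kcal/mol, which counts as about the same.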